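Look at the two molecules before you think of any energy. In `C=CC[N+:9](=[CH2:5])[O-:2]` the nitrogen N9 carries an allyl group, a formal positive charge and a double bond to the methylene carbon C5, while the oxygen O2 on it bears the negative charge. In `FC(F)(F)C(F)(F)[CH:4]=[CH2:7]` the alkene carbon C4 carries the pentafluoroethyl group, and C7 is a plain methylene end. What has to happen? C5-C4 forms and O2-C7 forms, which gives `C=CC[N:9]1[CH2:5][C@H:4](C(F)(F)C(F)(F)F)[CH2:7][O:2]1`. The product holds a ring of five atoms: N9, C5, C4, C7 and O2.

How high should the climb be? The forecaster reasoned that the perfluoroalkyl group would help the interaction between the partners. It thought that the size of that group would still leave a real climb. For the reaction energy the forecaster argued that two new sigma bonds would replace two pi bonds in a comfortable ring. It expected further help from the loss of the dipolar character of the first partner.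

Now you need a convention: barriers are counted from the separated molecules; unless something else is named they are given in electronic energy, in the gas phase, at ωB97M-V/def2-TZVP//B3LYP-D3(BJ)/def2-SVP. For this exo saddle point the calculation finds a barrier of 7.4 kcal/mol in electronic energy above the separated molecules at ωB97M-V/def2-TZVP//B3LYP-D3(BJ)/def2-SVP in the gas phase. On the climb, the blind forecast of 15.0 kcal/mol for the barrier in electronic energy above the separated molecules at ωB97M-V/def2-TZVP//B3LYP-D3(BJ)/def2-SVP in the gas phase came out 7.6 kcal/mol too high. The other side of the step comes out as a reaction energy of -36.6 kcal/mol in electronic energy between the separate, relaxed molecules of the two sides at ωB97M-V/def2-TZVP//B3LYP-D3(BJ)/def2-SVP in the gas phase. The blind forecast of -27.0 kcal/mol for the reaction energy in electronic energy between the separate, relaxed molecules of the two sides at ωB97M-V/def2-TZVP//B3LYP-D3(BJ)/def2-SVP in the gas phase came out 9.6 kcal/mol too high.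

From where else can you count? The two partners form a complex on the way in, and counting from it gives a barrier of 12.9 kcal/mol in electronic energy above the complex of the two partners at ωB97M-V/def2-TZVP//B3LYP-D3(BJ)/def2-SVP in the gas phase. At the level of the geometry itself, counted from the complex of the two partners the barrier in electronic energy at B3LYP-D3(BJ)/def2-SVP in the gas phase is 8.3 kcal/mol higher than counted from the separated molecules. Keep basis-set superposition in mind: with a double-zeta basis, partners that sit close use each other's basis functions, so the complex and the saddle point both come out a few kcal/mol too low relative to the separated molecules.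

What do the same geometries give at other levels? Side by side, the barrier in electronic energy above the separated molecules in the gas phase, always with the saddle point and the minima on both sides as optimised at B3LYP-D3(BJ)/def2-SVP, comes to 1.9 kcal/mol at B3LYP-D3(BJ)/def2-SVP, 7.9 kcal/mol at B3LYP-D3(BJ)/def2-TZVP, 7.9 kcal/mol at M06-2X/def2-TZVP and 7.4 kcal/mol at ωB97M-V/def2-TZVP. As shifts, set against B3LYP-D3(BJ)/def2-SVP, B3LYP-D3(BJ)/def2-TZVP//B3LYP-D3(BJ)/def2-SVP raises the barrier, counted from the separated molecules, by 6.1 kcal/mol, both in electronic energy in the gas phase. Likewise, set against B3LYP-D3(BJ)/def2-SVP, M06-2X/def2-TZVP//B3LYP-D3(BJ)/def2-SVP raises the barrier, counted from the separated molecules, by 6.0 kcal/mol, both in electronic energy in the gas phase.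

The medium comes at the end. For acetonitrile, going from the gas phase to a conductor-like polarizable continuum model of acetonitrile at B3LYP-D3(BJ)/def2-SVP, in electronic energy, raises the barrier, counted from the separated molecules, by 2.9 kcal/mol. With the other model of the same solvent, going from the gas phase to the SMD (solvation model based on density) continuum model of acetonitrile at B3LYP-D3(BJ)/def2-SVP, in electronic energy, raises the barrier, counted from the separated molecules, by 1.8 kcal/mol. For toluene, going from the gas phase to a conductor-like polarizable continuum model of toluene at B3LYP-D3(BJ)/def2-SVP, in electronic energy, raises the barrier, counted from the separated molecules, by 1.5 kcal/mol. Finally, going from the gas phase to the SMD (solvation model based on density) continuum model of toluene at B3LYP-D3(BJ)/def2-SVP, in electronic energy, moves the barrier, counted from the separated molecules, by 0.9 kcal/mol, which counts as about the same.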